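`C[N:4]([CH2:8][CH:1]=[CH2:7])[C:9](c1ccc([N+](=O)[O-])cc1)=[CH2:6]`

The bonds at stake are C6-C7, which has to be made, and N4-C8, which has to be broken, in the step `C[N:4]([CH2:8][CH:1]=[CH2:7])[C:9](c1ccc([N+](=O)[O-])cc1)=[CH2:6]>>C/[N:4]=[C:9](/c1ccc([N+](=O)[O-])cc1)[CH2:6][CH2:7][CH:1]=[CH2:8]`. As drawn, from left to right, this step is a Claisen-type [3,3]-sigmatropic rearrangement of an allyl vinyl or allyl aryl ether, sulfide or amine.

Start with the reactant. N4 is an amine nitrogen with three carbon neighbours: a methyl group, the methylene carbon C8 and the alkene carbon C9. C9 carries the nitrophenyl ring and is double-bonded to the methylene end C6. C8 is bonded to C1, and C1 is double-bonded to the terminal carbon C7. The six atoms C6, C9, N4, C8, C1 and C7 are thus linked in a row, with C6 and C7 as its two ends.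

In the product, N4 has a double bond to C9 and keeps its methyl group, and C9 keeps the nitrophenyl ring. C9-N4 rises to a double bond and C6-C9 drops to a single bond. On the other side of the row, C8-C1 rises to a double bond and C1-C7 drops to a single bond, which makes C8 the terminal carbon of a new alkene. In the calculation, the reacting atoms form a ring of six atoms at the transition state, in a chair shape.

The open matters are the height of the barrier and the place of the transition state on the path. Two conventions apply from here on. Unless something else is named, an energy here is an electronic energy at B3LYP-D3(BJ)/def2-SVP in the gas phase and a barrier is counted from the minimum at the reactant end of the path. Likewise, bond orders are Wiberg bond orders in the IAO basis.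

Where does the transition state lie on the path? 50% of the stretch of the path in which the bonds change lies before the transition state. How far have the bond changes come at that saddle point? Judged by how far the bond changes have come at the transition state, 48% on average (under 40% early, over 60% late), the transition state is central; the per cent of the stretch says where it lies on the way, which is another measure. For the two drawn bonds C6-C7 and N4-C8, 50% into the stretch of the path in which the bonds change, the electronic energy at B3LYP-D3(BJ)/def2-SVP in the gas phase stands at 32.2 kcal/mol above the minimum at the reactant end of the path; C6-C7 is 2.10 Å long (bond order 0.47), N4-C8 is 1.93 Å long (0.51).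

How high is the barrier of this step? The calculation gives a barrier of 32.2 kcal/mol at B3LYP-D3(BJ)/def2-SVP in the gas phase, in electronic energy, above the minimum at the reactant end of the path. Beside that figure stands a barrier of 36.8 kcal/mol at ωB97M-V/def2-TZVP//B3LYP-D3(BJ)/def2-SVP in the gas phase, in electronic energy, above the minimum at the reactant end of the path. The path runs in one stage.

Then, for C6-C7 and N4-C8 again, 95% into the stretch of the path in which the bonds change, the electronic energy at B3LYP-D3(BJ)/def2-SVP in the gas phase stands at 9.1 kcal/mol above the minimum at the reactant end of the path; C6-C7 is 1.62 Å long (bond order 0.92), N4-C8 is 2.41 Å long (0.07). The path goes on beyond the point at 95% of that stretch: the energy there is still 15.5 kcal/mol above the minimum at the product end of the path. The step has a reaction energy of -6.4 kcal/mol at B3LYP-D3(BJ)/def2-SVP in the gas phase, in electronic energy, between the minima at the two ends of the path.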